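Every bond stays in place across this step, and every ring and substituent remains attached where it began. Take `c1(OC)c(cc(cc1)[C@@H]1[CH2:7][N:2]([CH2:5]C1)[C:4](=[O:1])[NH:3][c:6]1ccccc1)OC1CCCC1`, case A, and `c1(nc2C[CH2:9][N:11]([C:10](Nc3ccc(OC)cc3)=[O:12])[CH2:8]c2[nH]1)-c1c([nH]c2ccccc2c1)=O`, case B. The two drawings share one motif at the moving part. A carbonyl carbon holds an oxygen, a nitrogen bearing an aryl ring, and a ring nitrogen with two methylene neighbours. In case A, C4 carries O1, N3 with its phenyl group, and N2. In case B, C10 carries O12, N11, and a nitrogen bearing a para-methoxyphenyl group. The rings around the moving bond differ. N2 belongs to a pyrrolidine and sits between C5 and C7, and C7 is bonded to the ring carbon that holds the aryl group. N11 belongs to a tetrahydropyridine fused to an imidazole and sits between C8 and C9, and C8 is bonded directly to an imidazole carbon. The step, each time, is a rotation about the bond from carbon to nitrogen in a urea. Only the turn of the ring end against the carbonyl separates the start from the end. A neural network potential named OrbMol v2 gave energies and coordinates.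

Now case A, turn by turn, following the ring carbons first. C7 and C5 of case A trade places: C7 is on the side of O1 at the start, C5 at the end. At the transition state both groups on N2 of case A lean toward O1, one on each face of the carbonyl plane. The dihedral angle O1-C4-N2-C5 of case A reads 57° at the saddle point, against about 155° at the start and about -10° at the end. The torsion angle O1-C4-N2-C7 of case A goes from about 5° at the start to -61° at the saddle and to about -145° at the end. Next, look at the urea bonds themselves. C4-N2 of case A reads 1.44 Å at the saddle, against 1.37 Å at the start and 1.38 Å at the end. The angle sum at N2 of case A moves from 354° through about 330° in the transition state to 347°. C4-O1 of case A keeps the value 1.22 Å from start to end. C4-N3 of case A reads 1.36 Å at the saddle point, against 1.38 Å at the start and 1.38 Å at the end. What does the phenyl-bearing nitrogen do along the way? At the start the twist about C4-N3 (zero when flat) of case A is about 15°, at the transition state about 0°, at the end about 10°. Counting starts at the first minimum, in gas-phase electronic energy. The path crosses a saddle point 11.6 kcal/mol above the start for case A. A single starting conformer stands behind each barrier. The step of case A ends 1.8 kcal/mol above its start. That leaves a return barrier of case A of 9.8 kcal/mol.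

Case B follows the same outline on its fused ring. At the start C8 of case B stands on the side of O12, and at the end C9 does. At the start C10-N11 of case B is 1.38 Å, at the transition state 1.44 Å, at the end 1.38 Å. Its energy profile passes over a saddle point 5.9 kcal/mol above the start for case B. The end minus the start of case B comes to 0.5 kcal/mol, and the two count as level. Each molecule has a single located transition state here, and more may exist. With that in hand, here is the pair side by side. The barrier of case A is 5.7 kcal/mol higher than that of case B. Case A carries a methoxy and a cyclopentyloxy group on the aryl ring of its pyrrolidine, and case B carries a quinolinone on its imidazole. These molecules differ in more than the groups beside the axis. Every length, angle and energy in this note comes from that one source. OrbMol v2 imitates ωB97M-V/def2-TZVPD.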